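`CC(C)[C:6]#[N+:5][O-:1].COC[CH:9]=[CH2:3]>>COC[C@@H:9]1[C:6](C(C)C)=[N:5][O:1][CH2:3]1`

`Cl[C:6]#[N+:5][O-:1].COC[CH:9]=[CH2:3]>>COC[C@H:9]1[C:6](Cl)=[N:5][O:1][CH2:3]1`

The two reactions drawn here belong to one class: read from left to right, each is a 1,3-dipolar cycloaddition of a nitrile oxide to an alkene.

The single change between the two structures lies on C6: the isopropyl member carries an isopropyl group there, and the chloro member carries a chlorine atom. C6 gains a bond in the reaction, so the changed group sits directly on a reacting atom. Apart from that group, the nitrile oxide is the same in each member: C6 is triply bonded to N5, and N5 is singly bonded to O1, with a formal positive charge on N5 and a formal negative charge on O1. The alkene partner is also the same, allyl methyl ether, whose double bond joins C9 to C3. C9 bears a methoxymethyl group, and C3 is a methylene end. Two new bonds form in each member, C6-C9 and O1-C3, and in neither member does a bond break. C6-N5 drops to a double bond, and C9-C3 drops to a single bond. Each product is an isoxazoline, a five-membered ring of O1, N5, C6, C9 and C3. Its C6 keeps the isopropyl group or the chlorine atom, and its C9 keeps the methoxymethyl group.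

Electronic energy and the gas phase apply to every barrier here; no lower barrier is named where the two lie within 1.0 kcal/mol; one set of geometries, from B3LYP-D3(BJ)/def2-SVP, serves both levels; either member's barrier starts from the separated molecules.

At M06-2X/def2-TZVP one finds a barrier of 15.8 kcal/mol for the isopropyl member and of 12.6 kcal/mol for the chloro member: the two lie 3.2 kcal/mol apart, and the chloro member has the lower barrier.

At ωB97M-V/def2-TZVP the barrier is 12.6 kcal/mol for the isopropyl member and 9.4 kcal/mol for the chloro member: the chloro member has the lower barrier, by 3.2 kcal/mol.

With the change of level the isopropyl member's barrier moves by -3.2 kcal/mol and the chloro member's by -3.2 kcal/mol: taken as the chloro member's barrier less the isopropyl member's, the gap is -3.2 kcal/mol before the change and after, the same to the tenth.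

Across 865 counted pairs of 961 reactions in this class, the same change of level moves a barrier by 3.1 kcal/mol in the median and a pair's gap by 0.2 kcal/mol, sizes without sign; eight of ten gaps move by 0.6 kcal/mol or less; counted over the 479 pairs whose gap is called at M06-2X/def2-TZVP: the same order at ωB97M-V/def2-TZVP in 462, the other order in none, too close to call in 17; this pair is one of those counted.

Turning to a further pair of the class, the gap at ωB97M-V/def2-TZVP is estimated as the gap at M06-2X/def2-TZVP, plus or minus 0.6 kcal/mol in eight cases of ten; a single barrier is another matter: its median move, 3.1 kcal/mol, is at least twice the gap's, 0.2 kcal/mol; none of these numbers says how accurate either level is.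

This pair's gap moves by 0.0 kcal/mol, within the allowance of 0.6 kcal/mol; the order of the two holds, with the chloro member the lower at M06-2X/def2-TZVP as at ωB97M-V/def2-TZVP.

How often such an estimate holds was counted on some computed cases of the class; for further cases it may hold less often.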